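I begin at the reactant end, with two separate molecules and nothing joined between them. The reaction as drawn is `COc1ccc([CH:9]=[N+:2]=[N-:7])cc1.c1coc([C:1]#[CH:6])n1>>COc1ccc([C@@H:9]2[N:2]=[N:7][CH:6]=[C:1]2c2ncco2)cc1`. As drawn, from left to right, this step is a 1,3-dipolar cycloaddition of a diazo compound to an alkyne.

I read the left side atom by atom. C9 carries one hydrogen and the benzene ring with its methoxy group in the para position. C9 is double-bonded to N2, N2 is double-bonded to N7, and the formal charges sit plus on N2 and minus on N7. That is the first partner, settled. In the second partner, C1 and C6 are joined by a triple bond. C6 ends the chain with its hydrogen. C1 carries the ring that holds one oxygen and one nitrogen.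

Now the right side. C9 is bonded to C1, and N7 is bonded to C6. So two bonds form, C9-C1 and N7-C6, and a ring of five atoms closes: C9, N2, N7, C6, C1. The formal charges are gone. C9-N2 drops to a single bond. C1-C6 is drawn double on this side, with the ring substituent still on C1 and the hydrogen still on C6. C9 now has four different neighbours, and the drawing fixes its configuration. Good, that is the bookkeeping done.

From here I need the calculation, and I fix its terms: energies are given in electronic energy at B3LYP-D3(BJ)/def2-SVP in the gas phase and a barrier is counted from the complex of the two partners, unless something else is named. The bond orders are of Wiberg's kind, in the IAO basis and the charges are IAO charges.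

I put my eye on C9 and C1, then on N7 and C6. At 2% of the stretch of the path in which the bonds change, the electronic energy at B3LYP-D3(BJ)/def2-SVP in the gas phase is 8.7 kcal/mol above the complex of the two partners, with C9-C1 at 2.63 Å (bond order 0.06), N7-C6 at 2.60 Å (0.07).

Where does the transition state lie? The transition state comes at 33% of the stretch of the path in which the bonds change.

How far have the bonds changed there? Judged by how far the bond changes have come at the transition state, 25% on average (under 40% early, over 60% late), the transition state is early; the per cent of the stretch says where it lies on the way, which is another measure.

How high is the barrier? The calculation gives a 14.7 kcal/mol barrier in electronic energy above the complex of the two partners at B3LYP-D3(BJ)/def2-SVP in the gas phase. Next to it stands a 16.6 kcal/mol barrier in electronic energy above the complex of the two partners at ωB97M-V/def2-TZVP//B3LYP-D3(BJ)/def2-SVP in the gas phase.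

The path runs in one stage.

I go on to the new ring and check C9-C1 and N7-C6 again. At 99% of the stretch of the path in which the bonds change, the electronic energy at B3LYP-D3(BJ)/def2-SVP in the gas phase is 36.8 kcal/mol below the complex of the two partners, with C9-C1 at 1.56 Å (bond order 0.95), N7-C6 at 1.52 Å (1.04). From the point at 99% of that stretch the energy has 10.5 kcal/mol yet to fall to the minimum at the product end of the path. The step comes out with a -47.3 kcal/mol reaction energy in electronic energy between the minima at the two ends of the path at B3LYP-D3(BJ)/def2-SVP in the gas phase.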